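How far does the barrier of this step differ between two kinds of calculation, and what should I allow for on a next step of its kind?

Start with the groups in the drawing, `C[C:1](N)([C:7]#N)[C-:8]=[NH2+:9]>>C/[C:1](N)=[C:8](\[C:7]#N)[NH2:9]`: C1 carries a methyl group, an amino group and the cyano group, attached through its carbon C7, and its fourth neighbour is C8. This step is classed by the bonds that change in it: a carbon-carbon bond forms, a carbon-carbon bond breaks, a carbon-carbon single bond becomes a double bond and a carbon-nitrogen double bond becomes a single bond; the other members are steps that start from one molecule, taken from a public data set and computed anew, that share this pattern. The class takes in which changing bonds share an atom and leaves out all else in a structure; in size the members go up to 10 non-hydrogen atoms.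

The reactant is a neutral molecule with two formal charges on neighbouring atoms: C8 bears the negative one, and N9, which holds two hydrogens, bears the positive one. C8 has two neighbours, joined to C1 by a single bond and to N9 by a double bond, and it holds no hydrogen. The cyano group changes its place: C1-C7 breaks and C8-C7 forms. At the saddle point C1, C7 and C8 form a three-membered ring, and N9 lies outside it. In the same step C8-N9 drops to a single bond and C8-C1 rises to a double bond. The product has no formal charges, and its new double bond joins C1, now bearing the methyl and amino groups, to C8, now bearing the cyano group and the amino group of N9.

Counted from the minimum at the reactant end of the path: electronic energies, gas phase, geometries from B3LYP-D3(BJ)/def2-SVP throughout. From B3LYP-D3(BJ)/def2-SVP to ωB97M-V/def2-TZVP this step's barrier goes from 23.0 kcal/mol to 27.4 kcal/mol: by +4.4 kcal/mol. Over 137 steps of the class, computed alike, that change has a median of +3.5 kcal/mol; its middle eight tenths run from +1.8 kcal/mol to +5.4 kcal/mol: this step lies inside that span. What carries over to a next step computed alike is the barrier at B3LYP-D3(BJ)/def2-SVP plus the class's median, with an allowance of 1.9 kcal/mol, as an estimate of the barrier at ωB97M-V/def2-TZVP: eight of ten or more of the counted steps lay inside. This step's own barriers, 23.0 kcal/mol at B3LYP-D3(BJ)/def2-SVP and 27.4 kcal/mol at ωB97M-V/def2-TZVP, differ by 4.4 kcal/mol; once the median is added the distance is 0.9 kcal/mol (the sum: 26.5 kcal/mol): within the allowance. This step belongs to the 137 steps counted.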